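Faced with `N/C(=N\CC[N:4]1CCN(C)CC1)c1c(ccs1)Br.C[CH2:2][Br:8]>>C(C/N=C(\N)c1sccc1Br)[N+:4]1(CCN(CC1)C)[CH2:2]C.[Br-:8]`, the forecaster reasoned that two neutral molecules would become an ion pair. It reasoned that attraction inside the transition state would have to pay for that separation of charge.

As drawn, the step is a substitution of halide by a tertiary amine.

N4 is the ring nitrogen of the substrate that carries the side chain. C2 is the methylene carbon of the bromoethane, and it bears a methyl group. N4-C2 forms and C2-Br8 breaks, and the products are a cation with its positive charge on N4 and a bromide ion.

How high should the barrier be? The forecaster judged N4 to be a good donor. The forecaster expected the side chain on N4 and the methyl group on C2 to push the barrier up a little. The forecaster thought that the flexible side chain could give partial relief near the departing bromide. It reasoned that bringing two separate molecules together should add a further cost in free energy.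

What should the two bonds look like at the transition state? The forecaster reasoned that the bromide would need to be largely ionised, so C2-Br8 should be stretched well beyond its normal length. The forecaster expected N4-C2 to be well developed and longer than a finished ammonium bond.

The calculation now speaks to both questions.

A neural network potential named OrbMol v2 supplied geometries and energies. For the energies, numbers mean gas-phase free energy (Grimme's treatment of low modes, 298 K, 1 atm), measured from the separate molecules, except where stated.

The calculation arrives at a 32.4 kcal/mol barrier. The blind forecast of 34.0 kcal/mol for the barrier was 1.6 kcal/mol too high. The path was followed from one starting conformer.

Now the bonds and the charge between the two partners. On these, GFN2-xTB gave both the charges and the Wiberg bond orders. Between the partners, the substrate has given up charge at the transition state, and the bromoethane has taken up charge at the saddle point.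

Take the new bond. The product shows N4-C2 measuring 1.51 Å at the product end. Next comes N4-C2 with a bond order of 0.28 at the saddle, alongside N4-C2 measuring 2.12 Å at the transition state. The guess of 2.03 Å for N4-C2 turned out 0.09 Å too short.

That leaves the bond to bromine. The bromoethane shows C2-Br8 measuring 1.96 Å at the path's reactant end. Then comes C2-Br8 with a bond order of 0.58 in the transition structure, alongside C2-Br8 measuring 2.47 Å at the transition state. The guess of 2.55 Å for C2-Br8 turned out 0.08 Å too long. The potential was trained to match ωB97M-V with def2-TZVPD.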